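`CC(C)[C:7]1=[CH:8][C:4](=O)[C@H:5]1C>>CC(C)/[C:7]([CH:8]=[C:4]=O)=[CH:5]/C`

`C[C@@H:5]1[C:4](=O)[CH:8]=[C:7]1c1c(F)c(F)c(F)c(F)c1F>>C/[CH:5]=[C:7](/c1c(F)c(F)c(F)c(F)c1F)[CH:8]=[C:4]=O`

The pair shown is made of two reactions of a single class: from left to right as drawn, an electrocyclic ring opening of a cyclobutenone to a vinylketene each time.

Same in both members: the left-hand side is a four-membered ring with a carbonyl group, one ring double bond and a methyl group on a ring carbon. Labels, for both: C4 is the carbonyl carbon, C5 carries the methyl group and one hydrogen, C8 carries one hydrogen, and C7 stands between C5 and C8 in the ring, with the ring double bond running from C7 to C8. On the right-hand side that ring is open. The atoms now form a chain: oxygen, C4, C8, C7, C5, and then the methyl group on C5.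

Bond changes as drawn, told once for both members: C4-C5 breaks. C4-C8 rises to a double bond, so C4 carries two double bonds on the right-hand side, one to the oxygen and one to C8. C7-C5 rises to a double bond. C8-C7 drops to a single bond.

The changed group is the one on C7: an isopropyl group in the isopropyl member, a pentafluorophenyl group in the pentafluorophenyl member. It stays on C7 on both sides, so it sits directly on an atom whose bonds change: C8-C7 and C7-C5 both end at C7. C7 is also next to C5, one end of the broken C4-C5 bond.

The four reaction energies are electronic energies, computed for the gas phase; either member's reaction energy is a difference between the reactant and the product, each at its lowest located minimum: right-hand side less left-hand side; reactants and products keep the structures optimised at B3LYP-D3(BJ)/def2-SVP, at whichever level their energy is computed; lower means further towards the negative; at 1.0 kcal/mol or less apart, two reaction energies are too close to call.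

The isopropyl member has a reaction energy of -0.1 kcal/mol at B3LYP/def2-SVP, the pentafluorophenyl member one of 1.1 kcal/mol: a difference of 1.2 kcal/mol, and the isopropyl member lies lower.

At B3LYP-D3(BJ)/def2-SVP the isopropyl member shows a reaction energy of -1.1 kcal/mol, the pentafluorophenyl member one of 0.5 kcal/mol; the isopropyl member's reaction energy is the lower of the two, by 1.6 kcal/mol.

On paper, the pentafluorophenyl member's reaction forwards and the isopropyl member's backwards add up to an exchange, whose energy is the pentafluorophenyl member's reaction energy less the isopropyl member's.

From B3LYP/def2-SVP to B3LYP-D3(BJ)/def2-SVP, -1.0 kcal/mol is the shift of the isopropyl member's reaction energy and -0.6 kcal/mol that of the pentafluorophenyl member's; that takes the difference from +1.2 kcal/mol to +1.6 kcal/mol: a change of 0.4 kcal/mol.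

Within the class (350 counted pairs from 307 reactions), one reaction energy shifts by 0.6 kcal/mol and a pair's difference by 0.4 kcal/mol (median sizes); in eight pairs out of ten the difference changes by 0.8 kcal/mol at most; of 253 pairs with a lower member at B3LYP/def2-SVP, that member is still the lower at B3LYP-D3(BJ)/def2-SVP in 238, the other one in none, and the call is too close in 15; this pair was itself counted.

Given a further pair from this class, estimate the difference at B3LYP-D3(BJ)/def2-SVP by the one at B3LYP/def2-SVP; eight times out of ten the two lie within 0.8 kcal/mol; the ranking is kept in 238 of 253 ranked pairs; single reaction energies are shifted more, but less than twice as much: 0.6 kcal/mol against 0.4 kcal/mol in the median; the 0.8 kcal/mol reflects how the differences scatter, not how accurate either level is.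

This pair: a change of 0.4 kcal/mol in the difference, within the 0.8 kcal/mol that covers eight pairs in ten; and the isopropyl member keeps the lower reaction energy from B3LYP/def2-SVP to B3LYP-D3(BJ)/def2-SVP.

How often such an estimate holds was counted on some computed cases of the class; for further cases it may hold less often.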